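`COC/[CH:1]=[CH:3]\[CH2:5][O:9][C:7]#[N:2]>>COC[C@H:1]([CH:3]=[CH2:5])[N:2]=[C:7]=[O:9]`

`C1CCC(/[CH:1]=[CH:3]\[CH2:5][O:9][C:7]#[N:2])C1>>C1CCC([C@@H:1]([N:2]=[C:7]=[O:9])[CH:3]=[CH2:5])C1`

One class holds both reactions shown: taken from left to right as drawn, either one is a [3,3]-sigmatropic rearrangement of an allylic cyanate or thiocyanate to an isocyanate or isothiocyanate.

The methoxymethyl member and the cyclopentyl member share one reacting frame: C1 is double-bonded to C3, C3 is bonded to the methylene carbon C5, and C5 carries the cyanate group through O9, with O9 bonded to C7 and C7 triple-bonded to N2. That allylic cyanate stands on the left-hand side of each reaction, and an allylic isocyanate stands on the right-hand side. The same changes apply to both. A new bond N2-C1 forms, and O9-C5 breaks. C5-C3 rises to a double bond, and C3-C1 drops to a single bond. C7-O9 rises to a double bond, and N2-C7 is triple on the left-hand side and double on the right-hand side. The one changed group sits on C1, an atom whose bonds change, on both sides. In the methoxymethyl member, the methylene carbon of that group is bonded to C1, and the ether oxygen stands beyond it. In the cyclopentyl member, one carbon of the five-membered ring is bonded to C1. On the left-hand side, C1 is an alkene carbon; on the right-hand side, it holds the changed group, N2 and C3.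

Lower means further towards the negative; at 1.0 kcal/mol or less apart, two reaction energies are too close to call; one definition serves both members: right-hand side less left-hand side, taken between the reactant and the product, each at its lowest located minimum; what is compared throughout is the electronic reaction energy in the gas phase; at neither level is a structure relaxed again: reactants and products stand as optimised at B3LYP-D3(BJ)/def2-SVP.

Taken at B3LYP/def2-SVP, the reaction energy is -31.1 kcal/mol in the methoxymethyl member's case and -28.3 kcal/mol in the cyclopentyl member's; the methoxymethyl member's reaction energy is the lower of the two, by 2.8 kcal/mol.

The reaction energies at B3LYP-D3(BJ)/def2-SVP are -31.1 kcal/mol (the methoxymethyl member) and -30.2 kcal/mol (the cyclopentyl member); neither is named as the lower, since 0.9 kcal/mol is too close to call.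

The difference, the cyclopentyl member's reaction energy less the methoxymethyl member's, is itself a reaction energy: that of a formal exchange, the cyclopentyl member's reaction run forwards and the methoxymethyl member's run backwards.

The shifts from B3LYP/def2-SVP to B3LYP-D3(BJ)/def2-SVP are 0.0 kcal/mol (the methoxymethyl member) and -1.9 kcal/mol (the cyclopentyl member); that takes the difference from +2.8 kcal/mol to +0.9 kcal/mol: a change of 1.9 kcal/mol.

The count for this class covers 212 pairs built from 155 reactions: signs aside, the median is 1.1 kcal/mol for a reaction energy's shift and 0.7 kcal/mol for a difference's change, and 1.4 kcal/mol bounds the change in eight pairs out of ten; of 147 pairs with a lower member at B3LYP/def2-SVP, that member is still the lower at B3LYP-D3(BJ)/def2-SVP in 126, the other one in none, and the call is too close in 21; this pair was itself counted for the class.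

For one more pair from the class, take the difference as it stands at B3LYP/def2-SVP and use that value at B3LYP-D3(BJ)/def2-SVP: eight pairs out of ten stay within 1.4 kcal/mol; in 126 of the 147 ranked pairs the lower member stays the same; for a single reaction energy the median shift is 1.1 kcal/mol: above a difference's 0.7 kcal/mol, yet under twice that; what is measured is the change of level, not the error of either level.

Carried over unchanged, this pair's difference would be off by 1.9 kcal/mol, outside the 1.4 kcal/mol allowed; and a ranking is possible at B3LYP/def2-SVP (the methoxymethyl member lower) but not at B3LYP-D3(BJ)/def2-SVP.

How often such an estimate holds was counted on some computed cases of the class; for further cases it may hold less often.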